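`C/[C:8](C1OCCO1)=[S+:1]\[O-:2].FC(F)(F)[C:9]#[CH:7]>>C[C@@:8]1(C2OCCO2)[S:1][O:2][CH:7]=[C:9]1C(F)(F)F`

`CC/[C:8](C)=[S+:1]/[O-:2].FC(F)(F)[C:9]#[CH:7]>>CC[C@:8]1(C)[S:1][O:2][CH:7]=[C:9]1C(F)(F)F`

Read from left to right, both reactions drawn here are of one class: each is a 1,3-dipolar cycloaddition of a sulfine (a thiocarbonyl oxide) to an alkyne.

The single change between the two structures is the group on C8: the 1,3-dioxolan-2-yl member carries a 1,3-dioxolan-2-yl ring there, and the ethyl member carries an ethyl group. The ring has five members, two of them oxygen atoms, and is joined to C8 through its carbon between those oxygens; the ethyl group is joined through its methylene carbon. Either group stands directly on C8, an atom that gains a bond in the reaction. A methyl group is the other substituent on C8 in both sulfines. Each sulfine is drawn with a double bond from C8 to S1, a positive charge on S1 and a negative charge on the attached O2, and C8, S1 and O2 make up its three-atom unit. The partner in both reactions is one terminal alkyne: C7 carries hydrogen, and C9 carries a trifluoromethyl group. Two bonds form, C8-C9 and O2-C7, and no bond is drawn as breaking. C8-S1 drops to a single bond, and C9-C7, triple in the alkyne, is a double bond in the product. Each product is a neutral five-membered ring running C8, S1, O2, C7, C9, with C8 a stereocentre bearing the methyl group and the changed group.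

The zero of both barriers is the separated molecules; gaps of 1.0 kcal/mol or less are left uncalled; electronic energy and the gas phase apply to every barrier here; the geometries come from B3LYP-D3(BJ)/def2-SVP for both levels.

At B3LYP-D3(BJ)/def2-SVP, the 1,3-dioxolan-2-yl member has a barrier of 8.7 kcal/mol and the ethyl member one of 7.5 kcal/mol; the ethyl member's is the lower by 1.2 kcal/mol.

At ωB97M-V/def2-TZVP the barrier is 19.8 kcal/mol for the 1,3-dioxolan-2-yl member and 18.6 kcal/mol for the ethyl member: the ethyl member has the lower barrier, by 1.2 kcal/mol.

From B3LYP-D3(BJ)/def2-SVP to ωB97M-V/def2-TZVP the 1,3-dioxolan-2-yl member's barrier moves by +11.1 kcal/mol and the ethyl member's by +11.1 kcal/mol; the gap, the ethyl member's barrier less the 1,3-dioxolan-2-yl member's, stays at -1.2 kcal/mol: unchanged to the tenth.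

Taking the counted pairs of the class together, 562 pairs of 457 reactions, the median size of a barrier's move is 10.3 kcal/mol, that of a gap's move 0.5 kcal/mol; 1.1 kcal/mol or less is the move of eight gaps in ten; counted over the 276 pairs whose gap is called at B3LYP-D3(BJ)/def2-SVP: the same order at ωB97M-V/def2-TZVP in 214, the other order in none, too close to call in 62; this pair is among those counted.

If a further pair of this class is in question, take the gap at B3LYP-D3(BJ)/def2-SVP as the estimate of the gap at ωB97M-V/def2-TZVP, usually to within 1.1 kcal/mol; a single barrier is another matter: its median move, 10.3 kcal/mol, is at least twice the gap's, 0.5 kcal/mol; these numbers are on the change of level alone, not on how true either level is.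

Worked on this pair: a move of 0.0 kcal/mol, within the allowance of 1.1 kcal/mol; the pair's order holds: the ethyl member has the lower barrier at B3LYP-D3(BJ)/def2-SVP and at ωB97M-V/def2-TZVP.

How often such an estimate holds was counted on some computed cases of the class; for further cases it may hold less often.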